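`O=[S@@:4]1[O:6][CH2:1][CH:8]=[CH:2][C@@H:7]1c1ccoc1`

Two bonds have to break, C7-S4 and C1-O6, in this reaction: `O=[S@@:4]1[O:6][CH2:1][CH:8]=[CH:2][C@@H:7]1c1ccoc1>>O=[S:4]=[O:6].c1cc(/[CH:7]=[CH:2]\[CH:8]=[CH2:1])co1`. As drawn, from left to right, this step is a retro-hetero-Diels-Alder loss of sulfur dioxide from a sultine to a diene.

The reactant is a six-membered ring that runs S4, O6, C1, C8, C2, C7 and back to S4. S4 carries the ring oxygen O6, an exocyclic oxo oxygen and the ring carbon C7, and it is a stereocentre as drawn. C7 is the second stereocentre: it bears one hydrogen and a furan ring, joined through a beta carbon of the furan. C1 is a methylene between O6 and C8. C8 and C2 are the alkene carbons of the ring, with one hydrogen each.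

With C7-S4 and C1-O6 broken, the ring is gone and two molecules stand in its place. O6-S4 rises to a double bond, and S4 now bears two doubly bonded oxygens: sulfur dioxide. In the other molecule, C7-C2 rises to a double bond, C8-C1 rises to a double bond and C2-C8 drops to a single bond. The furan ring and C8 are cis across C7-C2, and C1 is now a terminal methylene.

In this class one molecule passes through the saddle point; level, geometries and harmonic frequencies: B3LYP-D3(BJ)/def2-SVP, gas phase; both barriers count from the reactant at its lowest located minimum. The energy that vibrations keep at absolute zero, the zero-point energy, differs between starting point and saddle point: that difference is added to the electronic barrier. A correction of -1.6 kcal/mol leads from this step's barrier of 20.4 kcal/mol in electronic energy to 18.8 kcal/mol with zero-point energy. 324 of this class's steps give a median correction of -1.7 kcal/mol; their middle four fifths span -1.9 kcal/mol to -1.5 kcal/mol; the step told here lies inside that range. Taking 1.7 kcal/mol off the electronic barrier of each of these steps gave the one with zero-point energy to within 0.2 kcal/mol in at least four cases in five: the margin to keep. The rule's answer for this step is 18.7 kcal/mol, the calculated barrier 18.8 kcal/mol; they part by 0.1 kcal/mol: inside the margin. The path computed for this step runs through the exo saddle point, though the endo one is lower in energy. This step's electronic barrier is better taken from ωB97M-V/def2-TZVP, which on the same geometries gives 30.7 kcal/mol.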